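`N/[N:6]=[C:3](\N)[C:1](=[O:9])[NH:7]N`

Ring of change: N6, C3, C1 and N7 are the four reacting atoms, and at the saddle point they form a ring of four atoms. Everything in this step happens around that ring, with O9 hanging on C1 just outside it.

The reactant is `N/[N:6]=[C:3](\N)[C:1](=[O:9])[NH:7]N`. Reading it off: C1 is the carbonyl carbon, bonded to O9, to C3 and to N7. N7 carries one hydrogen and an amino group. C3 bears an amino group of its own and is double bonded to N6, and N6 also carries an amino group. The product is `N[N:6]([C:3](N)=[C:1]=[O:9])[NH:7]N`. Comparing the two drawings: N7-C1 breaks, N7-N6 forms, so the hydrazinyl group on C1 moves over to N6. C3-N6 drops to a single bond, and C1-C3 rises to a double bond. C1 is left with two neighbours, C3 and O9, each drawn with a double bond. N6 ends up with three single bonds: to C3, to N7 and to its own amino group.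

Whole thing in one line, for later: `N/[N:6]=[C:3](\N)[C:1](=[O:9])[NH:7]N>>N[N:6]([C:3](N)=[C:1]=[O:9])[NH:7]N`.

Questions to keep in mind. How high is the climb to a four-atom ring like this one? How much does the number move when the same geometries are re-evaluated at the other two levels? And what does the step cost end to end?

Convention for these notes: the level is B3LYP-D3(BJ)/def2-SVP in the gas phase and the energies are given in electronic energy, unless something else is named; a barrier is counted from the minimum at the reactant end of the path.

Barriers, the geometry's own level and then the other two: with the saddle point and the minima on both sides kept as optimised at B3LYP-D3(BJ)/def2-SVP, the barrier in electronic energy above the minimum at the reactant end of the path in the gas phase comes to 83.7 kcal/mol at B3LYP-D3(BJ)/def2-SVP, 84.2 kcal/mol at B3LYP/def2-SVP and 86.8 kcal/mol at M06-2X/def2-TZVP.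

Reaction energies next, same order of levels. The geometry's own level yields a 70.9 kcal/mol reaction energy in electronic energy between the minima at the two ends of the path at B3LYP-D3(BJ)/def2-SVP in the gas phase. The single point with the same basis set comes out as a 71.2 kcal/mol reaction energy in electronic energy between the minima at the two ends of the path at B3LYP/def2-SVP//B3LYP-D3(BJ)/def2-SVP in the gas phase. The third level has a 69.6 kcal/mol reaction energy in electronic energy between the minima at the two ends of the path at M06-2X/def2-TZVP//B3LYP-D3(BJ)/def2-SVP in the gas phase.

Now the shifts in the barrier, again in that order. For the second level, set against B3LYP-D3(BJ)/def2-SVP, B3LYP/def2-SVP//B3LYP-D3(BJ)/def2-SVP moves the barrier, counted from the minimum at the reactant end of the path, by 0.5 kcal/mol, which counts as about the same, both in electronic energy in the gas phase. For the third, set against B3LYP-D3(BJ)/def2-SVP, M06-2X/def2-TZVP//B3LYP-D3(BJ)/def2-SVP raises the barrier, counted from the minimum at the reactant end of the path, by 3.1 kcal/mol, both in electronic energy in the gas phase.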